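We have two bonds to make, and both stand in the labelled step on the board: `[CH:7]#[N+:8][S-:4].C[C:1](C)=[CH:3]c1ccoc1>>C[C:1]1(C)[S:4][N:8]=[CH:7][C@@H:3]1c1ccoc1`. C7-C3 forms and S4-C1 forms, and no bond is drawn as breaking. C3-C1 drops to a single bond. C7-N8 is drawn triple on the left and double on the right. Let us read the partners slowly. On the left is a chain of three atoms, C7, N8 and S4, with a formal plus charge on N8 and a formal minus charge on S4. On the right, C1 carries two methyl groups, C3 carries the furan ring and a hydrogen, and the two are joined by a double bond. The ends of the chain meet the two alkene carbons: C7 goes to C3, S4 goes to C1. The product carries a five-membered ring with sulfur and nitrogen side by side.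

As drawn, from left to right, this step is a 1,3-dipolar cycloaddition of a nitrile sulfide to an alkene.

What do we mean, then, when we say the barrier of this step? How high does the saddle point stand, from which starting point do we count, and what becomes of the number on the same geometries at other levels?

Before any energy goes on the board, we fix the convention: unless something else is named, an energy here is an electronic energy at ωB97M-V/def2-TZVP on geometries from B3LYP-D3(BJ)/def2-SVP in the gas phase, and a barrier is counted from the separated molecules. For this saddle point we write down a barrier of 11.5 kcal/mol in electronic energy above the separated molecules at ωB97M-V/def2-TZVP//B3LYP-D3(BJ)/def2-SVP in the gas phase. The separated molecules are one zero, and the complex of the two partners is another. The same saddle point also carries a barrier of 18.2 kcal/mol in electronic energy above the complex of the two partners at ωB97M-V/def2-TZVP//B3LYP-D3(BJ)/def2-SVP in the gas phase. We now look at the distance between these two zeros at the level that made the geometries. Counted from the complex of the two partners the barrier in electronic energy at B3LYP-D3(BJ)/def2-SVP in the gas phase is 8.0 kcal/mol higher than counted from the separated molecules. Keep basis-set superposition in mind: with a double-zeta basis, partners that sit close use each other's basis functions, so the complex and the saddle point both come out a few kcal/mol too low relative to the separated molecules.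

What happens to the number when we change the level alone? With the saddle point and the minima on both sides kept as optimised at B3LYP-D3(BJ)/def2-SVP, the barrier in electronic energy above the separated molecules in the gas phase comes to 6.8 kcal/mol at B3LYP-D3(BJ)/def2-SVP, 11.0 kcal/mol at M06-2X/6-311+G(d,p), 5.9 kcal/mol at PBE0-D3(BJ)/def2-SVP and 11.5 kcal/mol at ωB97M-V/def2-TZVP. Both shifts are read against the level of the geometries. Going from B3LYP-D3(BJ)/def2-SVP to M06-2X/6-311+G(d,p)//B3LYP-D3(BJ)/def2-SVP, in electronic energy in the gas phase, raises the barrier, counted from the separated molecules, by 4.2 kcal/mol. In the same way, going from B3LYP-D3(BJ)/def2-SVP to PBE0-D3(BJ)/def2-SVP//B3LYP-D3(BJ)/def2-SVP, in electronic energy in the gas phase, moves the barrier, counted from the separated molecules, by 0.9 kcal/mol, which counts as about the same.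

What remains is where the step leads, from the saddle point on to the ring. We note a -34.7 kcal/mol reaction energy in electronic energy between the minima at the two ends of the path at B3LYP-D3(BJ)/def2-SVP in the gas phase. We close on a -44.4 kcal/mol reaction energy in electronic energy between the minima at the two ends of the path at ωB97M-V/def2-TZVP//B3LYP-D3(BJ)/def2-SVP in the gas phase.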